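`C[Si](C)(C)c1cc[c:8]([C:2](=O)[N:1]=[N+:5]=[N-:3])cc1>>C[Si](C)(C)c1cc[c:8]([N:1]=[C:2]=O)cc1.[N:5]#[N:3]`

`O=C(c1cc[c:8]([C:2](=O)[N:1]=[N+:5]=[N-:3])cc1)C(F)(F)F>>[N:3]#[N:5].O=C(c1cc[c:8]([N:1]=[C:2]=O)cc1)C(F)(F)F`

As drawn, from left to right, either reaction is a Curtius rearrangement.

Same core in both: a para-disubstituted benzene ring whose carbon C8 carries an acyl azide. C8 is bonded to the carbonyl carbon C2, C2 to N1, and the azide chain runs on from N1 through N5 to the terminal N3. As drawn, N5 has the formal positive charge and N3 the formal negative one. The bond changes are shared by the trimethylsilyl member and the trifluoroacetyl member: C8-N1 forms, C8-C2 breaks and N1-N5 breaks. C2 keeps its oxygen, and C2-N1 rises to a double bond. N5-N3 rises to a triple bond.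

The one changed group sits on the ring carbon para to C8. In the trimethylsilyl member, that ring carbon is bonded to a silicon atom bearing three methyl groups. In the trifluoroacetyl member, it is bonded to a ketone carbonyl carbon bearing a trifluoromethyl group. Either way, the group is further off: it is on no atom that gains or loses a bond and on no neighbour of one, with three ring bonds between its ring carbon and C8. Its own bonds are drawn alike on both sides.

Products: each member gives an aryl isocyanate, with N1 now on C8 and the para group still in place, plus a molecule of dinitrogen made of N5 and N3.

Gaps of 1.0 kcal/mol or less are left uncalled; for either member a barrier is the height above the reactant at its lowest located minimum; the numbers compared are barriers at B3LYP-D3(BJ)/def2-SVP in the gas phase; one set of geometries, from B3LYP-D3(BJ)/def2-SVP, serves both kinds of energy, and the harmonic frequencies come from there too; a free energy here means 298.15 K and an ideal gas at 1 atm for every molecule.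

In electronic energy the barrier is 40.9 kcal/mol for the trimethylsilyl member and 40.9 kcal/mol for the trifluoroacetyl member; to the tenth there is no gap: too close to call.

For the trimethylsilyl member the barrier in free energy is 36.2 kcal/mol, for the trifluoroacetyl member it is 34.9 kcal/mol: the trifluoroacetyl member has the lower barrier, by 1.3 kcal/mol.

The change from electronic energy to free energy moves the trimethylsilyl member's barrier by -4.7 kcal/mol and the trifluoroacetyl member's by -6.0 kcal/mol; the trifluoroacetyl member's barrier less the trimethylsilyl member's makes a gap of 0.0 kcal/mol before the change and of -1.3 kcal/mol after, a move of 1.3 kcal/mol.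

Across 297 counted pairs of 203 reactions in this class, the median size of a barrier's move is 3.7 kcal/mol, that of a gap's move 0.4 kcal/mol; 0.6 kcal/mol or less is the move of eight gaps in ten; 146 of the pairs have a gap that is called in electronic energy: in free energy the order is kept in 126 of these, turned round in none and too close to call in 20; this pair is one of those counted.

If a further pair of this class is in question, the gap in free energy is estimated as the gap in electronic energy, plus or minus 0.6 kcal/mol in eight cases of ten; against a gap's 0.4 kcal/mol, a barrier's own median move is 3.7 kcal/mol: twice as much or more; none of these numbers says how accurate the harmonic treatment is.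

Here the gap moves by 1.3 kcal/mol, which is beyond the allowance of 0.6 kcal/mol; in electronic energy the two are too close to call; in free energy the trifluoroacetyl member has the lower barrier.

How often such an estimate holds was counted on some computed cases of the class; for further cases it may hold less often.

The electronic barriers are better taken from ωB97M-V/def2-TZVP, which on the same geometries gives 31.8 kcal/mol for the trimethylsilyl member and 31.7 kcal/mol for the trifluoroacetyl member.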